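Question: what has to happen to the bonds in `CC(C)(C)/[CH:2]=[CH:7]/[CH2:3][S@@+:4](C)[CH2-:9]>>CC(C)(C)[C@@H:2]([CH2:9][S:4]C)[CH:7]=[CH2:3]`, and what margin belongs on a further step of its class?

C2-C9 has to be made and C3-S4 has to be broken. As drawn, from left to right, this step is a [2,3]-sigmatropic rearrangement of an allylic sulfonium or ammonium ylide.

On the left stands a sulfonium ylide. S4 carries the formal positive charge and three carbon substituents: a methyl group, the methylene carbon C9 with the formal negative charge, and the allylic methylene carbon C3. S4 is a stereocentre as drawn. C3 is attached to C7, and C7 is joined by a trans double bond to C2, which bears one hydrogen and a tert-butyl group. On the right stands a neutral sulfide with no formal charges. Its S4 has two carbon substituents, the methyl group and C9, and C9 is a methylene carbon attached to C2. C2 is a stereocentre here, with four different substituents: hydrogen, the tert-butyl group, C9 and C7. C2-C7 drops to a single bond. C7-C3 rises to a double bond, and C3 is the methylene end of a terminal vinyl group. The reacting atoms C2, C7, C3, S4 and C9 form a ring of five atoms at the transition state.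

By reaction energy is meant the difference between the reactant and the product, each at its lowest located minimum; all energies are electronic energies in the gas phase; the two levels differ in how the energy is computed, not in the structures: the geometries are those of B3LYP-D3(BJ)/def2-SVP. At B3LYP-D3(BJ)/def2-SVP this step's reaction energy is -52.2 kcal/mol; at B3LYP-D3(BJ)/def2-TZVP it is -45.4 kcal/mol; that is a shift of +6.8 kcal/mol. In this class, with 67 steps counted, the shift has a median of +5.5 kcal/mol, eight of ten from +1.5 kcal/mol to +6.6 kcal/mol; this step is among those counted and lies over that span. As to a further step of the class, the reaction energy at B3LYP-D3(BJ)/def2-TZVP is estimated as the one at B3LYP-D3(BJ)/def2-SVP plus 5.5 kcal/mol, usually to within 4.0 kcal/mol, as far as that span reaches from the median; the margin is on the shift between the two levels alone, not on how accurate either level is; the margin, 4.0 kcal/mol, is more than half of the median's 5.5 kcal/mol: the rule tells which way the reaction energy shifts rather than by how much. This step by the rule: -52.2 kcal/mol plus 5.5 kcal/mol comes to -46.7 kcal/mol; at B3LYP-D3(BJ)/def2-TZVP the calculation gives -45.4 kcal/mol; the difference, 1.3 kcal/mol, is inside the margin; taken over unchanged, the value at B3LYP-D3(BJ)/def2-SVP would lie 6.8 kcal/mol from the one at B3LYP-D3(BJ)/def2-TZVP; a step beyond the span's end nearer the median can still lie inside the margin, which is the span's longer side.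

How often such an estimate holds was counted on some computed cases of the class; for further cases it may hold less often.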